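Look at the two reactants before anything else. The first is `N[O:2][CH3:5]`: the oxygen O2 carries an amino group on one side and the methyl carbon C5 on the other. The second is `C/[CH:6]=[C:1](/C)N`: a carbon-carbon double bond in which C1 bears an amino group and a methyl group, while C6 bears a methyl group and a hydrogen. So the two alkene carbons are dressed differently, and that is where the fork lies.

What can happen between these two molecules? In both channels C5-O2 breaks, and the two fragments add across the double bond. In both, C1-C6 drops to a single bond. In channel 1, C5-C1 forms and O2-C6 forms, and the product is `C[C@@H:6]([O:2]N)[C:1](C)(N)[CH3:5]`. In channel 2 the fragments are swapped: C5-C6 forms and O2-C1 forms, and the product is `C[CH:6]([C:1](C)(N)[O:2]N)[CH3:5]`. In each channel the reacting atoms form a ring of four atoms at the transition state.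

What would you expect from the drawings alone? A forecaster who saw only the structures reasoned that the amino group on C1 pushes electron density onto C6, and that C1 could bear positive charge next to that nitrogen. It reasoned that the methyl carbon would be the electrophilic end of the other reactant and that the oxygen would depart as an electron-rich fragment. The forecaster argued that channel 2 pairs these polarities as they should be paired. Channel 1, it reasoned, would deliver the methyl group to the carbon least suited to attack it, and the oxygen would close onto a carbon without any such support. The forecaster also thought that making a quaternary carbon in channel 1 should add to its barrier. The forecaster expected that channel 2 would have the clearly lower barrier.

Before any energy, a word on conventions: barriers are counted from the separate reactants, each as the data set optimised it on its own; unless something else is named they are given in electronic energy, in the gas phase, at B3LYP-D3/TZVP. The energies are the RGD1 data set's own, at B3LYP-D3/TZVP; the set assigned each saddle point to its reaction with a trained classifier and reports no path followed from any of them at a DFT level; bond orders and charges are ours, at B3LYP-D3(BJ)/def2-SVP on the data set's geometries. On which channel comes out below the other, the blind forecast that channel 2 would have the lower barrier holds: the barrier in electronic energy at B3LYP-D3/TZVP in the gas phase (above the separate reactants, each as the data set optimised it on its own) on channel 2, 62.8 kcal/mol, is lower than that on channel 1, 68.8 kcal/mol. As for the size of the gap, the blind forecast of 7.0 kcal/mol for the gap by which channel 2 would lie below the other, both barriers taken in electronic energy at B3LYP-D3/TZVP in the gas phase (above the separate reactants, each as the data set optimised it on its own), came out 1.0 kcal/mol too large, which counts as a hit.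

Now take the verdict from the calculation itself: channel 2 has the lower barrier of the two channels told here, and the barrier in electronic energy at B3LYP-D3/TZVP in the gas phase (above the separate reactants, each as the data set optimised it on its own) of channel 2 lies 6.0 kcal/mol below that of channel 1. And where do the products sit? You find that the reaction energy in electronic energy at B3LYP-D3/TZVP in the gas phase (between the molecules of the two sides, each as the data set optimised it on its own) on channel 1, -20.5 kcal/mol, is higher than that on channel 2, -24.4 kcal/mol.

What sets the two saddle points apart? You need one definition here: by bond order is meant the Wiberg bond order in the IAO basis, by charge the IAO charge, at B3LYP-D3(BJ)/def2-SVP on the data set's geometries. On position, the transition state is central in both channels. How far have the bonds come? Side by side, the mean share of their change in bond order that the three forming and breaking bonds have made at the transition state of channel 2, 43%, is smaller than that at the transition state of channel 1, 51%. Within each picture the methyl-oxygen bond is worth a look: at the transition state of channel 1, C5-O2 is further along than C5-C1, and C5-O2 is further along than O2-C1 at the transition state of channel 2. Do the bonds change evenly? By the computed measure, the synchronicity at the transition state of channel 1, 0.88, and that at the transition state of channel 2, 0.84, are about the same.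

Then the charges. On the oxygen, the charge on O2 at the transition state of channel 2, -0.42 e, is more negative than that at the transition state of channel 1, -0.34 e. The two alkene carbons of channel 1 appear as C1 with a charge of 0.07 e at the transition state of channel 1 and C6 with a charge of 0.01 e. Channel 2 shows C1 with a charge of 0.23 e at the transition state of channel 2 and C6 with a charge of -0.19 e. For the migrating methyl carbon, the charge on C5 at the transition state of channel 1, -0.37 e, is more negative than that at the transition state of channel 2, -0.31 e. Does the charge on C5 go along with the barrier here? In this pair the lower barrier in electronic energy at B3LYP-D3/TZVP in the gas phase goes with the less negative charge on C5 at the transition state.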